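Study notes, one change. Start with the drawing: `C1CC1[NH2+:8][BH3-:1].CC(C)[CH:3]=[O:9]>>C1CC1[NH:8][BH2:1].CC(C)[CH2:3][OH:9]`. On the left stands `[BH3-:1][NH2+:8]C1CC1`, with a cyclopropyl ring on N8. N8 also holds H8, and B1 holds H1. The drawing puts a formal plus on N8 and a formal minus on B1. The carbonyl partner in this reaction is the aldehyde `CC(C)[CH:3]=[O:9]`, with an isopropyl group on C3. In the other reaction a hydrogen stands in that place, and the partner is `C=O`. Nothing else differs between the two reactions. On the right stand `BNC1CC1` and the alcohol `CC(C)CO`, and the hydrogen member gives `CO`.

As drawn, two bonds form, H8-O9 and H1-C3, and two break, H8-N8 and B1-H1. C3-O9 drops to a single bond. The varied group sits directly on C3, an atom that takes on a new bond.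

A forecaster looking only at the structures would worry about this spot. The forecaster reasoned that the alkyl group would donate into the carbonyl and leave C3 less eager to accept H1. The forecaster argued that the branched group would add a second penalty beside C3 in the compact cyclic arrangement. The forecaster expected neither penalty for the hydrogen member. The forecaster expected the hydrogen member to have the lower barrier, and it guessed a size for the gap.

Energy convention for these notes: what follows is electronic energy at ωB97M-V/def2-TZVP on geometries from B3LYP-D3(BJ)/def2-SVP in the gas phase wherever nothing else is named, with each barrier counted from the separated molecules. The blind forecast that the hydrogen member would have the lower barrier holds: the barrier in electronic energy above the separated molecules at ωB97M-V/def2-TZVP//B3LYP-D3(BJ)/def2-SVP in the gas phase for the hydrogen member, 1.3 kcal/mol, is lower than that for the isopropyl member, 3.0 kcal/mol. Member against member, the barrier in electronic energy above the separated molecules at ωB97M-V/def2-TZVP//B3LYP-D3(BJ)/def2-SVP in the gas phase of the isopropyl member lies 1.7 kcal/mol above that of the hydrogen member. On the size of that gap, the blind forecast of 4.0 kcal/mol for the gap by which the hydrogen member would lie below the other, both barriers taken in electronic energy above the separated molecules at ωB97M-V/def2-TZVP//B3LYP-D3(BJ)/def2-SVP in the gas phase, came out 2.3 kcal/mol too large.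

Now the two transition states, bond by bond. By bond order is meant the Wiberg bond order in the IAO basis, by charge the IAO charge, at B3LYP-D3(BJ)/def2-SVP. The group stands on C3. The bond to ask about is H1-C3, then the three others. The hydrogen member has 1.41 Å for H8-O9 and 1.40 Å for H1-C3 and 1.12 Å for H8-N8 and 1.36 Å for B1-H1 at the transition state of the hydrogen member. The isopropyl member has 1.36 Å for H8-O9 and 1.38 Å for H1-C3 and 1.15 Å for H8-N8 and 1.38 Å for B1-H1 at the transition state of the isopropyl member. The two members are about the same in the H1-C3 distance, the H8-N8 distance, the B1-H1 distance, the charge on H8, the charge on N8, the charge on B1, the charge on H1 and the charge on O9, all at the transition state.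

O9 is the neighbour of C3. For H8-O9, H8-O9 at the transition state of the hydrogen member, 1.41 Å, is longer than that bond at the transition state of the isopropyl member, 1.36 Å. For the atom that carries the group, the charge on C3 at the transition state of the isopropyl member, 0.18 e, is more positive than that at the transition state of the hydrogen member, 0.06 e.

Next, how evenly the four bonds change within each member. B1-H1 and H1-C3 are about equally far along at the transition state of the hydrogen member, and H8-O9 and H8-N8 are about equally far along at the transition state of the hydrogen member. Across those two pairs, at the transition state of the hydrogen member, H1-C3 is further along than H8-N8. Turning to the isopropyl member, B1-H1 and H1-C3 are about equally far along at the transition state of the isopropyl member, and H8-O9 and H8-N8 are about equally far along at the transition state of the isopropyl member. Across its pairs, H1-C3 is further along than H8-N8 at the transition state of the isopropyl member. For the place on the path, the transition state is early in both members.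

Where the step ends: the reaction energy in electronic energy between the separate, relaxed molecules of the two sides at ωB97M-V/def2-TZVP//B3LYP-D3(BJ)/def2-SVP in the gas phase for the isopropyl member, -22.0 kcal/mol, is higher than that for the hydrogen member, -27.5 kcal/mol. One last pair of barriers for the reader to set beside the gap above: the barrier in electronic energy above the separated molecules at B3LYP-D3(BJ)/def2-SVP in the gas phase for the isopropyl member, -3.4 kcal/mol, is higher than that for the hydrogen member, -5.5 kcal/mol.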